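The two partners are `[H]/[N:2]=[CH:5]\N` and `C[C:3](=[NH:8])[CH3:7]`. In the first, C5 is doubly bonded to N2, carries one hydrogen and bears an amino group; N2 has a single hydrogen of its own. In the second, C3 is doubly bonded to N8, which holds H8, and C3 carries two methyl groups, one of them C7. The products are `C[C:3]#[N:8]` and `N[CH:5]([NH2:2])[CH3:7]`. Reading one side against the other, C5-C7 forms and N2-H8 forms, while C7-C3 breaks and H8-N8 breaks. A methyl group and a hydrogen thus pass from one partner to the other, and the reacting atoms form a ring of six atoms at the transition state.

From the structures alone, the forecaster reasoned that a migrating methyl group would be costly to move. It reasoned that a carbon shared between C3 and C5 would sit poorly between its two neighbours, and that the methyl group would carry charge badly in either direction. The barrier was therefore expected to lie above what ordinary pericyclic steps ask for. The forecaster judged the cleavage of the carbon-carbon bond to be the hardest motion, so it expected C7-C3 to change before N2-H8. The hydrogen was expected to stay on N8 up to the transition state and to finish its transfer afterwards. To the forecaster this meant a path in two stages through a single transition state. It assumed that the overall energy change would be close to nil, so the transition state was expected to be central.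

Two conventions are needed to follow the path: unless something else is named, an energy here is an electronic energy at B3LYP-D3(BJ)/def2-SVP in the gas phase, and a barrier is counted from the complex of the two partners. Further, the charges are IAO charges and the bond orders are of Wiberg's kind, in the IAO basis.

The place to look at the reactant end is the pair of bonds that hold the methyl group and the hydrogen to their original partner: at 2% of the stretch of the path in which the bonds change the electronic energy at B3LYP-D3(BJ)/def2-SVP in the gas phase is 19.4 kcal/mol above the complex of the two partners, with C5-C7 at 2.68 Å (bond order 0.01), N2-H8 at 1.77 Å (0.10), C7-C3 at 1.65 Å (0.95), H8-N8 at 1.03 Å (0.81).

What is the sequence of the four changes from there on? For the hydrogen, along the path H8-N8 and N2-H8 change together. For the carbon transfer, along the path C7-C3 changes before C5-C7. Concerning the methyl cleavage set against the uptake of the hydrogen, the blind forecast that C7-C3 would change before N2-H8 along the path stays open: the calculation does not settle it. The forecast that the path would run in two stages does not hold: along the path the bonds change in one stage.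

Where does the top of the path lie? According to the calculation, the transition state lies at 48% of the stretch of the path in which the bonds change. On its character, the blind forecast that the transition state would be central does not hold: judged by how far the bond changes have come, the transition state is late.

Beyond the top, the contact worth watching is the one between the methyl carbon and its new partner: at 74% of the stretch of the path in which the bonds change the electronic energy at B3LYP-D3(BJ)/def2-SVP in the gas phase is 55.2 kcal/mol above the complex of the two partners, with C5-C7 at 2.12 Å (bond order 0.66), N2-H8 at 1.02 Å (0.82), C7-C3 at 2.54 Å (0.07), H8-N8 at 1.79 Å (0.09).

There remains the height of the path. The computed profile has a 67.9 kcal/mol barrier in electronic energy above the complex of the two partners at B3LYP-D3(BJ)/def2-SVP in the gas phase. A single-point energy on the same geometries yields a 72.9 kcal/mol barrier in electronic energy above the complex of the two partners at ωB97M-V/def2-TZVP//B3LYP-D3(BJ)/def2-SVP in the gas phase. Against the first of these values, the blind forecast of 70.0 kcal/mol for the barrier in electronic energy above the complex of the two partners at B3LYP-D3(BJ)/def2-SVP in the gas phase came out 2.1 kcal/mol too high.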